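`c1ccc([N-:2][N+:5]#[CH:9])cc1.CC[C:4](C)=[CH2:3]`

Five atoms make up the ring in which the bonds change: N2, N5, C9, C4 and C3. The step is drawn as `c1ccc([N-:2][N+:5]#[CH:9])cc1.CC[C:4](C)=[CH2:3]>>CC[C@:4]1(C)[CH:9]=[N:5][N:2](c2ccccc2)[CH2:3]1`. The step drawn here, read from left to right, is a 1,3-dipolar cycloaddition of a nitrile imine to an alkene. What can be read off the drawing comes next. N2 carries the phenyl ring and the negative formal charge, and N5 carries the positive one and is joined to C9 by a triple bond. C4 bears a methyl and an ethyl group, and C3 is the methylene end of the alkene. Two bonds form, C9-C4 and N2-C3. C4-C3 drops to a single bond. The five atoms then stand in the ring of `CC[C@:4]1(C)[CH:9]=[N:5][N:2](c2ccccc2)[CH2:3]1`, with C9 and N5 sharing a double bond.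

What has to be known before anyone quotes a barrier for this step? How high is the saddle point? From which starting point is that height counted? How much does it depend on the level of theory, and how much on the medium?

Any barrier needs its terms stated: unless something else is named, an energy here is an electronic energy at ωB97M-V/def2-TZVP on geometries from B3LYP-D3(BJ)/def2-SVP in the gas phase and a barrier is counted from the separated molecules. For this saddle point the calculation finds a barrier that comes to 10.2 kcal/mol in electronic energy above the separated molecules at ωB97M-V/def2-TZVP//B3LYP-D3(BJ)/def2-SVP in the gas phase.

Does that number stand alone? The two partners also form a complex, and that minimum is a zero of its own. The same saddle point carries a barrier that comes to 14.2 kcal/mol in electronic energy above the complex of the two partners at ωB97M-V/def2-TZVP//B3LYP-D3(BJ)/def2-SVP in the gas phase. How far apart do the two zeros lie at the level of the geometries? Counted from the complex of the two partners the barrier in electronic energy at B3LYP-D3(BJ)/def2-SVP in the gas phase is 5.3 kcal/mol higher than counted from the separated molecules. The depth of the complex is no sharp number here: in a double-zeta basis close partners borrow each other's basis functions, and that lowers both the complex and the transition state by a few kcal/mol against the separated molecules.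

Now hold the geometries still and change the method alone. What happens to the count? The barrier in electronic energy above the separated molecules in the gas phase, always with the saddle point and the minima on both sides as optimised at B3LYP-D3(BJ)/def2-SVP, comes to 6.4 kcal/mol at B3LYP-D3(BJ)/def2-SVP, 4.6 kcal/mol at B3LYP-D3(BJ)/6-31G(d), 12.0 kcal/mol at M06-2X/def2-TZVP, 9.5 kcal/mol at ωB97X-D/6-311+G(d,p) and 10.2 kcal/mol at ωB97M-V/def2-TZVP. Each of these needs checking against the value at the level of the geometries. Start with the change that keeps the functional: from B3LYP-D3(BJ)/def2-SVP to B3LYP-D3(BJ)/6-31G(d)//B3LYP-D3(BJ)/def2-SVP the barrier, counted from the separated molecules, falls by 1.8 kcal/mol; both barriers are in electronic energy in the gas phase. Another functional brings its own shift: from B3LYP-D3(BJ)/def2-SVP to ωB97X-D/6-311+G(d,p)//B3LYP-D3(BJ)/def2-SVP the barrier, counted from the separated molecules, rises by 3.1 kcal/mol; both barriers are in electronic energy in the gas phase. The remaining one has to be asked about as well: from B3LYP-D3(BJ)/def2-SVP to M06-2X/def2-TZVP//B3LYP-D3(BJ)/def2-SVP the barrier, counted from the separated molecules, rises by 5.6 kcal/mol; both barriers are in electronic energy in the gas phase.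

Last comes the medium. Two solvents enter, each in two continuum models, and each pairing needs its own answer. With the first pairing, the barrier, counted from the separated molecules, rises by 1.6 kcal/mol on the way from the gas phase into a conductor-like polarizable continuum model of acetonitrile, at B3LYP-D3(BJ)/def2-SVP, in electronic energy. With the second, the barrier, counted from the separated molecules, moves by 0.9 kcal/mol on the way from the gas phase into the SMD (solvation model based on density) continuum model of acetonitrile, at B3LYP-D3(BJ)/def2-SVP, in electronic energy: the two values count as about the same. With the third, the barrier, counted from the separated molecules, moves by 0.9 kcal/mol on the way from the gas phase into a conductor-like polarizable continuum model of toluene, at B3LYP-D3(BJ)/def2-SVP, in electronic energy: the two values count as about the same. With the fourth, the barrier, counted from the separated molecules, moves by 0.4 kcal/mol on the way from the gas phase into the SMD (solvation model based on density) continuum model of toluene, at B3LYP-D3(BJ)/def2-SVP, in electronic energy: the two values count as about the same.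

Where does the step lead? The step shows a reaction energy that comes to -56.5 kcal/mol in electronic energy between the minima at the two ends of the path at B3LYP-D3(BJ)/def2-SVP in the gas phase. The calculation gives a reaction energy that comes to -62.4 kcal/mol in electronic energy between the minima at the two ends of the path at ωB97M-V/def2-TZVP//B3LYP-D3(BJ)/def2-SVP in the gas phase.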